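`c1cc(ccc1-c1ccc(cc1)[N:2](C(OCc1ccccc1)=O)[CH:4]1[CH2:1][CH2:3][O:5][CH2:6][CH2:7]1)CC(=O)O`

Same on both sides: every bond, the biaryl core, the acetic acid arm at one end and the benzyl carbamate on N2. Here is the molecule: `c1cc(ccc1-c1ccc(cc1)[N:2](C(OCc1ccccc1)=O)[CH:4]1[CH2:1][CH2:3][O:5][CH2:6][CH2:7]1)CC(=O)O`. All of that rides along while the saturated ring C1-C3-O5-C6-C7-C4 moves, with O5 as its only oxygen and N2 attached at C4. The step is a tetrahydropyran ring leaving its chair. N2 on C4 is equatorial in the starting chair. The two minima are a chair and a twist-boat. A neural network potential named OrbMol v2 produced both geometries and energies.

The forecaster started from the ordinary chair-to-twist-boat change of a cyclohexane-like ring, with a half-chair-like passage where several ring torsions come near eclipsing. O5 carries no hydrogens to eclipse, which counted as a little help, but its short carbon-oxygen bonds tighten the ring and add angle strain, and the two effects were taken to cancel, leaving a barrier near the usual cyclohexane value. The group on N2 was treated as the main perturbation: a nearly planar nitrogen bearing the biaryl and the carbamate, crowded against C4 yet comfortable in the starting chair, with the hydrogen on C4 tucked toward the nitrogen plane. In the twist-boat, the forecaster reasoned, C4 could take a site that kept the substituent pseudo-equatorial, so no severe axial contact was forced. Gauche contacts with C1 and C7 might shift a little, and rotation at the crowded nitrogen might add about as much strain as it relieved. The distant acid and biaryl were dismissed apart from minor dispersion contacts. The forecast therefore put the twist-boat a moderate step above the chair and the barrier just above the cyclohexane figure.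

Now the calculation. The potential aims to copy ωB97M-V in def2-TZVPD. The total pucker of the ring goes from 0.57 Å in the chair to 0.59 Å in the transition state and to 0.78 Å in the twist-boat. Barriers start from the first minimum, in gas-phase electronic energy. The climb out of the chair meets a 10.8 kcal/mol barrier. The path was traced from a single starting conformer. The guess of 10.8 kcal/mol for the barrier met the computed value. Counted from the start, the final form is 5.9 kcal/mol higher. The forecast of 5.6 kcal/mol for end minus start lay 0.3 kcal/mol too low. The twist-boat sits behind a barrier of 4.9 kcal/mol for the way back. This is the first leg of a ring inversion; the way on to the other chair was not computed.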